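`C[O:2][C:6]Cl.CC(C)C[SiH:9](C)C`

C6-Si9 and C6-H9 have to form and Si9-H9 has to break in `C[O:2][C:6]Cl.CC(C)C[SiH:9](C)C>>CC(C)C[Si:9](C)(C)[C@@H:6](Cl)[O:2]C`. The step drawn here, read from left to right, is an insertion of a singlet carbene into the Si-H bond of a hydrosilane. Partner A is `C[O:2][C:6]Cl`, which bears O2 and C6, and partner B is `CC(C)C[SiH:9](C)C`, which bears H9 and Si9.

I read the substituents next. C6 carries a chlorine atom and O2, and O2 carries a methyl group. Si9 carries H9, two methyl groups and a branched four-carbon chain. In the product C6 holds four groups: chlorine, O2, the former H9 and Si9. Both new bonds end on C6. Three questions stand open. How long are the reacting bonds at the transition state? How far has each one come? Which partner gives electrons?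

I take the lengths now. The saddle point has lengths of 2.22 Å for C6-Si9 and 1.73 Å for C6-H9 and 1.57 Å for Si9-H9 at the transition state. I need the ends of the path beside those values. There I find an Si9-H9 distance of 1.50 Å at the reactant end of the path, a C6-Si9 distance of 1.92 Å at the product end of the path and a C6-H9 distance of 1.11 Å.

A length is one measure. I want a second. Bond orders are Wiberg bond orders in the IAO basis and charges are IAO charges, at B3LYP-D3(BJ)/def2-SVP. I go through the bonds one at a time. C6-Si9 stands at 48% of its change in bond order at the transition state. C6-H9 stands at 34% of its change in bond order. Si9-H9 stands at 36% of its change in bond order. I compare the two bonds to H9. At the transition state, Si9-H9 and C6-H9 are about equally far along. Now the position of the saddle point on the path: the three forming and breaking bonds have made 39% of their change in bond order on average at the transition state, and the transition state is early. The path runs in one stage. The link from C6 to its oxygen deserves a look too. The optimised structure has O2-C6 with a bond order of 1.32 at the transition state.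

Now the electrons. Which partner gives them? Partner B has given up 0.14 e of charge at the transition state, and partner A has taken up 0.14 e of charge at the transition state.

Energies come in from here on. The setting, unless another is named: free energy (low modes after Grimme, 1 atm), B3LYP-D3(BJ)/def2-TZVP//B3LYP-D3(BJ)/def2-SVP, the gas phase, with a barrier measured from the separated molecules. For the frontier orbitals, the gap from the HOMO of partner B to the LUMO of partner A at B3LYP-D3(BJ)/def2-SVP, 6.1 eV, is smaller than the gap from the HOMO of partner A to the LUMO of partner B at B3LYP-D3(BJ)/def2-SVP, 7.8 eV.

How high is the climb? In the calculation it comes to a 21.4 kcal/mol barrier above the separated molecules, in free energy (low modes after Grimme, 1 atm) at B3LYP-D3(BJ)/def2-TZVP//B3LYP-D3(BJ)/def2-SVP in the gas phase. What does bending each partner cost, and what does their contact pay back? The 3.6 kcal/mol of electronic energy to distort partner A, the 8.4 kcal/mol of electronic energy to distort partner B and the electronic interaction energy of -6.8 kcal/mol between them add up to the barrier of 5.2 kcal/mol in electronic energy above the separated molecules at B3LYP-D3(BJ)/def2-SVP in the gas phase.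

Where does the step end? The calculation closes it with a -44.4 kcal/mol reaction energy between the separate, relaxed molecules of the two sides, in free energy (low modes after Grimme, 1 atm) at B3LYP-D3(BJ)/def2-TZVP//B3LYP-D3(BJ)/def2-SVP in the gas phase.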